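In the alkenes `[CH2:9]=[C:3](C)S(C)(=O)=O` and `[CH2:9]=[C:3](C)OC`, C3 carries a methyl group and the group that varies, methylsulfonyl in the one and methoxy in the other, while C9 is a bare methylene end. Both members share the azide `[N-:1]=[N+:4]=[N:8]c1c(F)c(F)c(F)c(F)c1F`, whose N8 bears the pentafluorophenyl ring and whose terminal nitrogen is N1. The reaction of the methylsulfonyl member is drawn as `Fc1c(F)c(F)c([N:8]=[N+:4]=[N-:1])c(F)c1F.CS(=O)(=O)[C:3](C)=[CH2:9]>>CS(=O)(=O)[C@:3]1(C)[N:8](c2c(F)c(F)c(F)c(F)c2F)[N:4]=[N:1][CH2:9]1`, and that of the methoxy member as `Fc1c(F)c(F)c([N:8]=[N+:4]=[N-:1])c(F)c1F.CO[C:3](C)=[CH2:9]>>CO[C@@:3]1(C)[N:8](c2c(F)c(F)c(F)c(F)c2F)[N:4]=[N:1][CH2:9]1`. Two bonds form, N8-C3 and N1-C9, and a ring of five atoms closes. The group that varies therefore sits directly on an atom that gains a bond.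

The forecaster reasoned that the five fluorines would pull density out of the azide. It reasoned that the methoxy group would make the alkene electron-rich and a good match for that azide. The forecaster expected the methylsulfonyl group to withdraw density from the alkene and leave neither orbital pairing strong. The forecaster argued that joining the sulfonyl-bearing C3 to N8 would be the mismatched direction for such an alkene. The forecaster concluded that the methoxy member would have the lower barrier, and it guessed the gap between the two.

Unless something else is named, barriers are counted from the separated molecules and given in electronic energy, in the gas phase, at ωB97M-V/def2-TZVP//B3LYP-D3(BJ)/def2-SVP. The blind forecast that the methoxy member would have the lower barrier does not hold: the barrier in electronic energy above the separated molecules at ωB97M-V/def2-TZVP//B3LYP-D3(BJ)/def2-SVP in the gas phase for the methoxy member, 16.7 kcal/mol, is higher than that for the methylsulfonyl member, 13.8 kcal/mol. As to the size of the gap, the blind forecast of 5.0 kcal/mol for the gap by which the methoxy member would lie below the other, both barriers taken in electronic energy above the separated molecules at ωB97M-V/def2-TZVP//B3LYP-D3(BJ)/def2-SVP in the gas phase, came out 7.9 kcal/mol too large. With the group on C3 exchanged, the barrier in electronic energy above the separated molecules at ωB97M-V/def2-TZVP//B3LYP-D3(BJ)/def2-SVP in the gas phase of the methylsulfonyl member lies 2.9 kcal/mol below that of the methoxy member.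

The varied group stands on C3, and the bond to ask about next is N8-C3, which reaches that carbon. In the optimised structures, N8-C3 at the transition state of the methoxy member, 2.35 Å, is longer than that bond at the transition state of the methylsulfonyl member, 2.18 Å. At the methylene end, N1-C9 at the transition state of the methoxy member, 2.04 Å, is longer than that bond at the transition state of the methylsulfonyl member, 1.99 Å. Within the methoxy member, N8-C3 at the transition state of the methoxy member, 2.35 Å, is longer than N1-C9, 2.04 Å. Within the methylsulfonyl member, N1-C9 at the transition state of the methylsulfonyl member, 1.99 Å, is shorter than N8-C3, 2.18 Å.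

The bond orders are of Wiberg's kind, in the IAO basis, at B3LYP-D3(BJ)/def2-SVP. On that measure, the mean share of their change in bond order that the two forming bonds have made at the transition state of the methoxy member, 32%, is smaller than that at the transition state of the methylsulfonyl member, 39%. The transition state is early in both members. N1-C9 is further along than N8-C3 at the transition state of the methoxy member. For the evenness of the two forming bonds, the synchronicity at the transition state of the methylsulfonyl member, 0.83, is larger than that at the transition state of the methoxy member, 0.66.

At the end of the step stand the ring products `C[C@]1(S(C)(=O)=O)CN=NN1c1c(F)c(F)c(F)c(F)c1F` and `CO[C@]1(C)CN=NN1c1c(F)c(F)c(F)c(F)c1F`, and the reaction energy in electronic energy between the separate, relaxed molecules of the two sides at ωB97M-V/def2-TZVP//B3LYP-D3(BJ)/def2-SVP in the gas phase for the methoxy member, -29.8 kcal/mol, is higher than that for the methylsulfonyl member, -32.2 kcal/mol. The calculation also finds that the barrier in electronic energy above the separated molecules at B3LYP-D3(BJ)/def2-SVP in the gas phase for the methoxy member, 9.2 kcal/mol, is higher than that for the methylsulfonyl member, 5.1 kcal/mol.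

Does the N8-C3 distance at the transition state go with the barrier in this pair?

In this pair the lower barrier in electronic energy above the separated molecules at ωB97M-V/def2-TZVP//B3LYP-D3(BJ)/def2-SVP in the gas phase goes with the shorter N8-C3 distance at the transition state.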